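As drawn, the step is `Clc1ccc([N+:2](=[CH2:6])[CH-:9]/[CH:4]=[CH:7]\[CH3:1])cc1>>Clc1ccc([N:2]([CH3:6])/[CH:9]=[CH:4]\[CH:7]=[CH2:1])cc1`. On the left, N2 carries a benzene ring with chlorine opposite the nitrogen, the methylene carbon C6 and the carbon C9. The nitrogen bears a formal positive charge and C9 a formal negative charge. C9 is bonded to C4, C4 is double-bonded to C7, and C7 carries the methyl carbon C1, which bears H1.

As drawn, from left to right, this step is a [1,6] shift of hydrogen from a methyl group, cis to the dipole on the far carbon of the vinyl group, to the methylene end of a vinyl azomethine ylide, giving an N-methyl-1-aminodiene.

Which bonds have to change? H1-C1 breaks and H1-C6 forms. In the drawn product, C1-C7 and C4-C9 rise to double bonds, whereas C7-C4 and N2-C6 drop to single bonds.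

How long are the two bonds to H1 on the way across? The reacting hydrogen starts with an H1-C1 distance of 1.12 Å at the reactant end of the path and ends with an H1-C6 distance of 1.10 Å at the product end of the path. The saddle point in between has lengths of 1.57 Å for H1-C6 and 1.25 Å for H1-C1 at the transition state.

How far has each of these two bonds come there? Here by bond order is meant the Wiberg bond order in the IAO basis, by charge the IAO charge, at B3LYP-D3(BJ)/def2-SVP. The optimised structure has a bond order of 0.31 for H1-C6 at the transition state and a bond order of 0.62 for H1-C1. H1-C6 has covered 28% of the way to its product bond order, and H1-C1 has covered 30% of the way to its product bond order. At the transition state, H1-C1 and H1-C6 are about equally far along.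

What is happening along the carbon chain and at the nitrogen? The two bonds that are drawn single in the reactant show a bond order of 1.26 for C1-C7 at the transition state and a bond order of 1.40 for C4-C9. The two drawn double there show a bond order of 1.50 for C7-C4 and a bond order of 1.22 for N2-C6.

Where does this point lie between the two ends? The transition state is early, and along the path the bonds change in one stage.

How much charge does the travelling hydrogen carry? The calculation has H1 with a charge of 0.13 e at the reactant end of the path and H1 with a charge of 0.14 e at the transition state.

How high is the climb to the saddle point? For the energies, here the level is ωB97M-V/def2-TZVP//B3LYP-D3(BJ)/def2-SVP in the gas phase, energies are told in free energy (low modes after Grimme, 1 atm) and a barrier is measured from the minimum at the reactant end of the path, save where something else is named. The hydrogen shift costs a 4.2 kcal/mol barrier at ωB97M-V/def2-TZVP//B3LYP-D3(BJ)/def2-SVP in the gas phase, in free energy (low modes after Grimme, 1 atm), above the minimum at the reactant end of the path.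

Where does the step end? The path closes with a reaction energy of -28.9 kcal/mol at ωB97M-V/def2-TZVP//B3LYP-D3(BJ)/def2-SVP in the gas phase, in free energy (low modes after Grimme, 1 atm), between the minima at the two ends of the path.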